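Two groups sit on the reacting atoms of `[CH2:6]=[C:3](C)[O:7][CH2:2]/[CH:8]=[CH:9]/C(=O)OCC`: a methyl group on C3 and an ethyl ester group on C9. Everything else on these atoms is hydrogen. C6 is a methylene end with two hydrogens, doubly bonded to C3, and C3 is singly bonded to the ether oxygen O7. Beyond that oxygen stands C2, a methylene carbon with two hydrogens, and C2 is joined to C8, which carries one hydrogen. C8 is doubly bonded to C9, and C9 carries one hydrogen beside the ester group; across this double bond the ester group and C2 are drawn trans. The six atoms run as an open chain, C6, C3, O7, C2, C8, C9, with a double bond at each end.

In the reaction the two ends of this chain meet: C6-C9 forms as a new carbon-carbon bond, and O7-C2 breaks in the same step. The other bonds of the chain change their order: C3-O7 rises to a double bond, C6-C3 drops to a single bond, C2-C8 rises to a double bond, and C8-C9 drops to a single bond. At the transition state the reacting atoms form a ring of six atoms.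

The product is `[CH2:2]=[CH:8][C@@H:9]([CH2:6][C:3](C)=[O:7])C(=O)OCC`, an open-chain molecule with a methyl ketone and a vinyl group. O7 is now the carbonyl oxygen of the ketone at C3, and the methyl group stays on C3. C6 has become a methylene link between C3 and C9. C9 keeps its hydrogen and its ester group, and its other two neighbours are C6 and C8, so it carries four different groups and is drawn as a stereocentre. C8 and C2 make up the vinyl group, with C2 as its methylene end. No bond of the ester group changes.

This reaction's class has a card, which rests on 42 reactions of our own computing; each is, as drawn, a Claisen-type [3,3]-sigmatropic rearrangement of an allyl vinyl or allyl aryl ether, sulfide or amine, and has a path that joins its two ends; all of them are computed here along the path that passes through a boat-shaped saddle point, start from a 2,6-disubstituted allyl vinyl ether, and vary in the (E) group on the end carbon of the allyl part, with a methyl group on the oxygen-bearing vinyl carbon. The level is ωB97M-V/def2-TZVP//B3LYP-D3(BJ)/def2-SVP in the gas phase, the energies are electronic, and a barrier counts from the minimum at the reactant end of the path. From 33.7 kcal/mol to 35.5 kcal/mol run the middle eight tenths of the card's barriers; the median of all is 34.9 kcal/mol. With each member left out in turn, the median of the others misses its barrier by 0.5 kcal/mol on the mean and comes within two kcal/mol for 98% of them. Left out in its turn, this reaction is given 34.9 kcal/mol. The calculation gives a barrier of 35.2 kcal/mol. This barrier lies inside the span in which eight of ten of the card's barriers lie. At 0.3 kcal/mol too low, the estimate's miss is about as large as the card's mean error of 0.5 kcal/mol. At the saddle point, for C6-C9 eight of ten of the card's reactions have 2.38 Å to 2.45 Å, the card estimates 2.42 Å, and the calculation gives 2.42 Å; for O7-C2 eight of ten of the card's reactions have 1.93 Å to 2.02 Å, the card estimates 1.97 Å, and the calculation gives 1.95 Å. Judged by how far the bond changes have come, the transition state is central.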